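`CC(=O)N1[CH2:9][CH:6]=[C:5](Cl)[CH2:4]1`

Look at the ring first. In this five-membered ring the nitrogen carries an acetyl group. The two methylene carbons, C4 and C9, are both bonded to that nitrogen. C4 is also bonded to C5, which bears the chlorine, and C5 is double-bonded to C6, which is bonded to C9. The reaction as drawn is `CC(=O)N1[CH2:9][CH:6]=[C:5](Cl)[CH2:4]1>>CC(=O)n1[cH:9][cH:6][c:5](Cl)[cH:4]1.[H][H]`.

As drawn, from left to right, this step is a loss of dihydrogen from a five-membered ring (a 1,4-elimination across the ring).

The bonds H9-C9 and C4-H4 break, and H9-H4 forms. In the ring, C9-C6 and C5-C4 gain double-bond character, and C6-C5 drops to a single bond.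

The forecaster reasoned that both carbon-hydrogen bonds must be largely broken before the new hydrogen-hydrogen bond and the new ring pay anything back. It reasoned that the two hydrogens must also be brought close across the ring. The forecaster judged that the acetyl group and the chlorine would do little to help. It expected the new ring to drive the step, but it reasoned that the acetyl group would lose some of its conjugation with the nitrogen. The forecaster concluded that the exchange of bonds should come out close to even and slightly uphill.

Now for the energies. The setting, unless another is named: electronic energy, ωB97M-V/def2-TZVP//B3LYP-D3(BJ)/def2-SVP, the gas phase, with a barrier measured from the reactant at its lowest located minimum.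

The calculation places the saddle point at a barrier of 61.8 kcal/mol at ωB97M-V/def2-TZVP//B3LYP-D3(BJ)/def2-SVP in the gas phase, in electronic energy, above the reactant at its lowest located minimum. The blind forecast of 42.0 kcal/mol for the barrier in electronic energy above the reactant at its lowest located minimum at ωB97M-V/def2-TZVP//B3LYP-D3(BJ)/def2-SVP in the gas phase lies 19.8 kcal/mol under the calculated value.

That figure is the bare electronic energy. Zero-point energy is the energy of vibration that a molecule keeps even in its lowest state. Counting it brings a barrier of 56.8 kcal/mol at ωB97M-V/def2-TZVP//B3LYP-D3(BJ)/def2-SVP in the gas phase, in electronic energy with zero-point energy, above the reactant at its lowest located minimum. Enthalpy comes next, with a barrier of 56.4 kcal/mol at ωB97M-V/def2-TZVP//B3LYP-D3(BJ)/def2-SVP in the gas phase, in enthalpy, above the reactant at its lowest located minimum.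

Free energy has several versions. The first is a barrier of 57.4 kcal/mol at ωB97M-V/def2-TZVP//B3LYP-D3(BJ)/def2-SVP in the gas phase, in free energy (harmonic, 1 atm), above the reactant at its lowest located minimum. Changing the standard state gives a barrier of 57.4 kcal/mol at ωB97M-V/def2-TZVP//B3LYP-D3(BJ)/def2-SVP in the gas phase, in free energy (harmonic, 1 M), above the reactant at its lowest located minimum. A different handling of the low modes gives a barrier of 57.2 kcal/mol at ωB97M-V/def2-TZVP//B3LYP-D3(BJ)/def2-SVP in the gas phase, in free energy (low modes after Grimme, 1 atm), above the reactant at its lowest located minimum. With both changes, the figure is a barrier of 57.2 kcal/mol at ωB97M-V/def2-TZVP//B3LYP-D3(BJ)/def2-SVP in the gas phase, in free energy (low modes after Grimme, 1 M), above the reactant at its lowest located minimum.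

Where does the count start? One further starting point gives a barrier of 61.8 kcal/mol at ωB97M-V/def2-TZVP//B3LYP-D3(BJ)/def2-SVP in the gas phase, in electronic energy, above the minimum at the reactant end of the path.

Last comes where the step leads. The path ends with a reaction energy of 17.3 kcal/mol at ωB97M-V/def2-TZVP//B3LYP-D3(BJ)/def2-SVP in the gas phase, in electronic energy, between the minima at the two ends of the path. The geometry method gives a reaction energy of 16.0 kcal/mol at B3LYP-D3(BJ)/def2-SVP in the gas phase, in electronic energy, between the minima at the two ends of the path. The free products show a reaction energy of 18.5 kcal/mol at ωB97M-V/def2-TZVP//B3LYP-D3(BJ)/def2-SVP in the gas phase, in electronic energy, between the separate, relaxed molecules of the two sides. The blind forecast of 3.0 kcal/mol for the reaction energy in electronic energy between the separate, relaxed molecules of the two sides at ωB97M-V/def2-TZVP//B3LYP-D3(BJ)/def2-SVP in the gas phase lies 15.5 kcal/mol under the calculated value.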